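In the reactant `C=[C:2]([OH:8])[N:4](N)[O:3]O` the alkene carbon C2 carries the hydroxyl oxygen O8 and is joined directly to the nitrogen N4. N4 in turn bears an amino group and the oxygen O3, which is the inner atom of a hydroperoxy group. In the product `C=[C:2]([O:3]O)[N:4](N)[OH:8]` the two oxygen substituents have changed places across the link between C2 and N4. The bonds N4-O3 and C2-O8 break, and the bonds C2-O3 and N4-O8 form. Nothing outside this set of atoms is touched, and at the transition state the reacting atoms C2, O8, N4 and O3 form a ring of four atoms.

From the structures alone, the forecaster reasoned that a double shift of this kind would be costly, since two sigma bonds are given up while their replacements would be only partly made. The forecaster judged the nitrogen-oxygen bond to the hydroperoxy group to be weak, and it thought that the lone pair of the amino group would help O3 to depart. The forecaster thought that C2 could take up O3 readily in a bridging arrangement. The bond from C2 to the hydroxyl oxygen was thought to be strong, and N4 was expected to accept O8 only once it had given up O3. The forecaster concluded that the new bond from C2 to O3 would develop before the new bond from N4 to O8. The path was therefore expected to run in two stages through a single saddle point. That saddle point was expected to be central, since one migration should be largely done there and the other should still lie ahead.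

Following the path calls for two conventions. For the energies, barriers are counted from the minimum at the reactant end of the path; unless something else is named they are given in electronic energy, in the gas phase, at B3LYP-D3(BJ)/def2-SVP. For the state of each bond, the bond orders are of Wiberg's kind, in the IAO basis.

The place to look on the reactant side of the path is the nitrogen-oxygen bond of the hydroperoxy group, set beside the three other reacting contacts: at 26% of the stretch of the path in which the bonds change the electronic energy at B3LYP-D3(BJ)/def2-SVP in the gas phase is 29.2 kcal/mol above the minimum at the reactant end of the path, with N4-O8 at 2.27 Å (bond order 0.05), C2-O3 at 2.42 Å (0.01), N4-O3 at 1.89 Å (0.58), C2-O8 at 1.37 Å (1.01). On the sequence of the two breaking bonds, along the path C2-O8 lags behind N4-O3. The partner of the departing O3 is the arriving O8, and here along the path N4-O8 lags behind N4-O3.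

The next thing to locate is the top of the profile. In the calculation the transition state comes at 63% of the stretch of the path in which the bonds change. The profile there shows a barrier in electronic energy above the minimum at the reactant end of the path at B3LYP-D3(BJ)/def2-SVP in the gas phase that comes to 92.5 kcal/mol. A single-point energy on the same geometries yields a barrier in electronic energy above the minimum at the reactant end of the path at ωB97M-V/def2-TZVP//B3LYP-D3(BJ)/def2-SVP in the gas phase that comes to 97.3 kcal/mol. As to the height, the blind forecast of 42.0 kcal/mol for the barrier in electronic energy above the minimum at the reactant end of the path at B3LYP-D3(BJ)/def2-SVP in the gas phase came out 50.5 kcal/mol too low. The blind forecast that the transition state would be central holds: judged by how far the bond changes have come, the transition state is central.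

Beyond the saddle point the two new contacts, from C2 to O3 and from N4 to O8, are what to watch, along with what remains of the two old bonds: at 74% of the stretch of the path in which the bonds change the electronic energy at B3LYP-D3(BJ)/def2-SVP in the gas phase is 80.7 kcal/mol above the minimum at the reactant end of the path, with N4-O8 at 1.92 Å (bond order 0.50), C2-O3 at 1.75 Å (0.64), N4-O3 at 2.28 Å (0.04), C2-O8 at 2.02 Å (0.16).

Two questions about the course of the path remain. Regarding the two forming bonds, the blind forecast that C2-O3 would change before N4-O8 along the path has the numbers leaning in its favour: beyond the saddle point they put C2-O3 ahead, though not by enough on every measure for a firm call. On the number of stages: the forecast that the path would run in two stages does not hold: along the path the bonds change in one stage.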